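Which bonds are made and broken in `O=[S@:2]1[O:6][CH2:9][CH:1]=[CH:3][C@@H:8]1c1ccc(Br)cc1>>O=[S:2]=[O:6].Brc1ccc(/[CH:8]=[CH:3]\[CH:1]=[CH2:9])cc1`, and how high is the barrier of this step?

Two bonds have to break, C8-S2 and C9-O6. Three bonds have to gain order: C8-C3 rises to a double bond, C1-C9 rises to a double bond and O6-S2 rises to a double bond. The remaining change is in the old double bond, where C3-C1 drops to a single bond.

The reactant is a six-membered ring, read in the order S2, O6, C9, C1, C3, C8 and back to S2. S2 carries an exocyclic oxygen, drawn doubly bonded, and is joined in the ring to O6 and C8. O6 links S2 to the methylene carbon C9. C1 and C3 share the one carbon-carbon double bond of the ring. C8 bears one hydrogen and a para-bromophenyl group. Walking round the ring, each of its six bonds appears in the list of changes above.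

With C8-S2 and C9-O6 broken, the ring falls into two fragments. S2 and O6, with the exocyclic oxygen, make sulfur dioxide, in which both oxygens are doubly bonded to sulfur. C8, C3, C1 and C9 make a chain of four carbons, with a terminal methylene at C9 and the aryl group at C8. Its double bonds lie at C8-C3 and C1-C9, joined by the single bond C3-C1, and the double bond C8-C3 is drawn cis. The aryl ring and its bromine carry no change in bonding. The reactant is drawn with a defined configuration at S2 and at C8, and neither atom is a stereocentre in the products.

At the saddle point the reacting atoms form a ring of six atoms, and the transition state is endo. What remains is the height of the barrier.

Each number in a solvent rests on single points at the gas-phase geometries, in electronic energy at B3LYP-D3(BJ)/def2-SVP, and is set against the gas phase; the barrier is counted from the minimum at the reactant end of the path; up to 0.5 kcal/mol counts as about the same. The calculation gives a barrier of 22.6 kcal/mol in the gas phase. For acetonitrile, the conductor-like model raises the barrier by 0.1 kcal/mol; SMD raises it by 0.2 kcal/mol: both count as about the same as in the gas phase. For toluene, the conductor-like model raises the barrier by 0.1 kcal/mol; SMD raises it by 0.2 kcal/mol: both count as about the same as in the gas phase. Between the two solvents in the conductor-like model the barrier differs by 0.0 kcal/mol, which counts as about the same. Charges are IAO charges. The labelled atoms are the ring atoms S2, O6, C9, C1, C3 and C8, where C8-S2 and C9-O6 break, C8-C3, C1-C9 and O6-S2 rise to double bonds, and C3-C1 drops to a single bond. The labelled atoms bear about as much charge, whatever its sign, at the transition state as at the reactant end of the path. Of every 100 steps computed alike whose labelled atoms bear about as much charge, signs aside, at the transition state, acetonitrile in the conductor-like model lowers the barrier in 46, leaves it about the same in 36 and raises it in 18: this step is one of the 36 with about the same barrier; in SMD acetonitrile leaves this step's barrier about the same.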